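`Clc1ccc([C:5]2=[CH:9][CH:7]=[CH:1][CH2:8][S:6]2)cc1`

What does the group on C5 do to the opening of this sulfur ring?

Start with the drawing of the 4-chlorophenyl member: `Clc1ccc([C:5]2=[CH:9][CH:7]=[CH:1][CH2:8][S:6]2)cc1>>Clc1ccc([C:5](/[CH:9]=[CH:7]\[CH:1]=[CH2:8])=[S:6])cc1`. The methoxycarbonyl member, `COC(=O)[C:5]1=[CH:9][CH:7]=[CH:1][CH2:8][S:6]1`, has the same ring with an ester group on C5. The ring as drawn has six members. C5 carries the varied group and is bonded to S6, the atom that loses its bond to C8. Go round the ring: S6-C8 breaks, S6-C5 rises to a double bond, C9-C5 drops to a single bond, C7-C9 rises to a double bond, C1-C7 drops to a single bond and C8-C1 rises to a double bond. C5 keeps its three neighbours throughout, so the group sits directly on the carbon that ends up doubly bonded to sulfur.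

The forecaster reasoned that electron density would flow toward C5 as the ring opens. A group able to accept that density should lower the barrier. The ester should act as a strong acceptor attached directly to C5. The chlorophenyl ring would be a weak acceptor at best. It would conjugate about equally with the ring in the reactant and with the thiocarbonyl in the product. The forecaster concluded that the methoxycarbonyl member would have the lower barrier, and it guessed a figure for the gap.

Unless something else is named, an energy here is an electronic energy at ωB97M-V/def2-TZVP on geometries from B3LYP-D3(BJ)/def2-SVP in the gas phase, and a barrier is counted from the reactant at its lowest located minimum. The blind forecast that the methoxycarbonyl member would have the lower barrier does not hold: the barrier in electronic energy above the reactant at its lowest located minimum at ωB97M-V/def2-TZVP//B3LYP-D3(BJ)/def2-SVP in the gas phase for the 4-chlorophenyl member, 33.7 kcal/mol, is lower than that for the methoxycarbonyl member, 35.8 kcal/mol. Set side by side, the barrier in electronic energy above the reactant at its lowest located minimum at ωB97M-V/def2-TZVP//B3LYP-D3(BJ)/def2-SVP in the gas phase of the 4-chlorophenyl member lies 2.1 kcal/mol below that of the methoxycarbonyl member. On the size of that gap, the blind forecast of 2.0 kcal/mol for the gap by which the methoxycarbonyl member would lie below the other, both barriers taken in electronic energy above the reactant at its lowest located minimum at ωB97M-V/def2-TZVP//B3LYP-D3(BJ)/def2-SVP in the gas phase, came out 4.1 kcal/mol too large.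

One more pair of barriers belongs here. The barrier in electronic energy above the reactant at its lowest located minimum at B3LYP-D3(BJ)/def2-SVP in the gas phase for the methoxycarbonyl member, 28.5 kcal/mol, is higher than that for the 4-chlorophenyl member, 26.4 kcal/mol.

Now the end of the step. The reaction energy in electronic energy between the reactant and the product, each at its lowest located minimum at ωB97M-V/def2-TZVP//B3LYP-D3(BJ)/def2-SVP in the gas phase for the methoxycarbonyl member, 25.3 kcal/mol, is higher than that for the 4-chlorophenyl member, 20.8 kcal/mol.

Now the transition state of each member. Bond orders are Wiberg bond orders in the IAO basis and charges are IAO charges, at B3LYP-D3(BJ)/def2-SVP. The transition state is late in both members. The bond that breaks is S6-C8, and it has two ends to look at. At C8, the charge on C8 at the transition state of the methoxycarbonyl member, -0.21 e, and that at the transition state of the 4-chlorophenyl member, -0.21 e, are about the same. At S6, the atom bonded to C5, the charge on S6 at the transition state of the 4-chlorophenyl member, -0.07 e, is more negative than that at the transition state of the methoxycarbonyl member, -0.01 e.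

Does the charge on S6 go along with the barrier?

In this pair the lower barrier in electronic energy above the reactant at its lowest located minimum at ωB97M-V/def2-TZVP//B3LYP-D3(BJ)/def2-SVP in the gas phase goes with the more negative charge on S6 at the transition state.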